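How high is the barrier of this step, and where do I start counting from?

Let us take that slowly, beginning with what sits around the reacting atoms in `C[Se@@:6](=[O:8])[CH2:1][CH2:2]c1ccoc1>>C[Se:6][OH:8].c1cc([CH:2]=[CH2:1])co1`. Selenium, Se6, carries a methyl group and a doubly bonded oxygen, O8, and its third bond goes to C1, a methylene carbon. C1 is joined to C2, and C2 holds H2 and a furan ring. As drawn, from left to right, this step is a selenoxide syn elimination. H2-O8 forms, H2-C2 breaks, C1-Se6 breaks, and C2-C1 rises to a double bond. One molecule on the left gives two on the right: one keeps the methyl group on selenium, and the other carries a vinyl group on the furan ring.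

What could one foresee from these structures alone? The forecaster reasoned that the oxygen on selenium was basic enough to take a hydrogen that was only modestly acidic. It reasoned that the carbon-selenium bond was long and weak and would give way cheaply. The forecaster expected the furan ring to help by conjugating with the new double bond and by spreading the charge building on C2. The forecaster concluded that these effects would pull the barrier below that of a plain alkyl selenoxide. For the energy of the whole step, the forecaster reasoned that a weak carbon-selenium bond and a carbon-hydrogen bond were traded for a strong oxygen-hydrogen bond and a conjugated carbon-carbon pi bond. It reasoned that the polar selenium-oxygen double bond would relax into a single bond. The step should then come out downhill in electronic energy, helped by the conjugation of the vinyl group with the furan ring.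

One saddle point can be quoted as several numbers, each of them correct, so we fix a convention: unless something else is named, an energy here is an electronic energy at ωB97M-V/def2-TZVP on geometries from B3LYP-D3(BJ)/def2-SVP in the gas phase, and a barrier is counted from the reactant at its lowest located minimum. On that footing the step costs a 26.3 kcal/mol barrier in electronic energy above the reactant at its lowest located minimum at ωB97M-V/def2-TZVP//B3LYP-D3(BJ)/def2-SVP in the gas phase. The blind forecast of 21.0 kcal/mol for the barrier in electronic energy above the reactant at its lowest located minimum at ωB97M-V/def2-TZVP//B3LYP-D3(BJ)/def2-SVP in the gas phase came out 5.3 kcal/mol too low.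

Now to your second question, the starting point of the count. The path has a starting point of its own, the minimum at its reactant end. From there the climb comes to a 25.9 kcal/mol barrier in electronic energy above the minimum at the reactant end of the path at ωB97M-V/def2-TZVP//B3LYP-D3(BJ)/def2-SVP in the gas phase.

Next comes the level of theory. Keeping the structures of the saddle point and of the minima on both sides as B3LYP-D3(BJ)/def2-SVP gave them, the barrier in electronic energy above the reactant at its lowest located minimum in the gas phase is 19.6 kcal/mol at B3LYP-D3(BJ)/def2-SVP, 22.1 kcal/mol at B3LYP-D3(BJ)/6-31G(d), 25.5 kcal/mol at M06-2X/def2-TZVP, 24.2 kcal/mol at ωB97X-D/def2-SVP and 26.3 kcal/mol at ωB97M-V/def2-TZVP. For a change of basis set alone, going from B3LYP-D3(BJ)/def2-SVP to B3LYP-D3(BJ)/6-31G(d)//B3LYP-D3(BJ)/def2-SVP, in electronic energy in the gas phase, raises the barrier, counted from the reactant at its lowest located minimum, by 2.5 kcal/mol. For a change of functional alone, going from B3LYP-D3(BJ)/def2-SVP to ωB97X-D/def2-SVP//B3LYP-D3(BJ)/def2-SVP, in electronic energy in the gas phase, raises the barrier, counted from the reactant at its lowest located minimum, by 4.6 kcal/mol. For a change of both, going from B3LYP-D3(BJ)/def2-SVP to M06-2X/def2-TZVP//B3LYP-D3(BJ)/def2-SVP, in electronic energy in the gas phase, raises the barrier, counted from the reactant at its lowest located minimum, by 5.9 kcal/mol.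

Where does the step lead? The path ends with a reaction energy of -5.2 kcal/mol in electronic energy between the minima at the two ends of the path at ωB97M-V/def2-TZVP//B3LYP-D3(BJ)/def2-SVP in the gas phase. The geometry's own level has a reaction energy of -7.8 kcal/mol in electronic energy between the minima at the two ends of the path at B3LYP-D3(BJ)/def2-SVP in the gas phase. The separated molecules show a reaction energy of 1.2 kcal/mol in electronic energy between the separate, relaxed molecules of the two sides at ωB97M-V/def2-TZVP//B3LYP-D3(BJ)/def2-SVP in the gas phase. The blind forecast of -12.0 kcal/mol for the reaction energy in electronic energy between the separate, relaxed molecules of the two sides at ωB97M-V/def2-TZVP//B3LYP-D3(BJ)/def2-SVP in the gas phase came out 13.2 kcal/mol too low.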